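The forecaster could see the drawn structures, the list of bonds that change, and the method that was asked for. It could see no energy, no length and no bond order from the calculation.

The starting material is `C[O:7][C:8](C)(C)[C@H:1](O)[C:9]#N`. C8 carries two methyl groups and the methoxy oxygen O7. Its neighbour C1 carries a hydroxyl group and the cyano carbon C9. The products are `C[C:8](C)=[CH:1]O` and `C[O:7][C:9]#N`. Reading one side against the other, O7-C9 forms, C1-C9 breaks and C8-O7 breaks, and C8-C1 rises to a double bond. The methoxy group therefore leaves C8 and ends up on the cyano carbon, and what remains is an enol. The reacting atoms O7, C8, C1 and C9 form a ring of four atoms at the transition state.

The forecaster reasoned that so small a ring is a poor frame for moving an oxygen across a carbon-carbon bond, and it expected a costly climb for that reason. It thought that some features would ease the cost. In the forecaster's view the cyano carbon should accept the incoming oxygen readily. The forecaster argued that the two methyl groups would support positive character on C8 as the oxygen departs. It reasoned that the hydroxyl group on C1 would help the new double bond along. The forecaster judged that the bonds given up are stronger than those made, and it concluded that the transition state should lie toward the product side. From that placement it expected a breaking carbon-carbon bond stretched beyond an ordinary single bond. It also expected the new oxygen-carbon bond to be already close to its final length.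

Now the geometry from the optimised structures. The cyano group is held by C1 with a C1-C9 distance of 1.48 Å at the reactant end of the path. The saddle point has a C1-C9 distance of 1.58 Å at the transition state. The forecast of 2.15 Å for C1-C9 came out 0.57 Å too long. The new link to oxygen is the next distance to look at, and here the saddle point shows an O7-C9 distance of 1.51 Å. For comparison, methyl cyanate is left with an O7-C9 distance of 1.28 Å at the product end of the path. On this second distance, the blind forecast of 1.85 Å for O7-C9 at the transition state came out 0.34 Å too long. The third bond, the one that ties the methoxy group to the quaternary carbon, starts with a C8-O7 distance of 1.43 Å at the reactant end of the path and has a C8-O7 distance of 2.00 Å at the transition state.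

Lengths tell only part of how far each bond has come. A note on the terms: the charges are IAO charges and the bond orders are of Wiberg's kind, in the IAO basis, at B3LYP-D3(BJ)/def2-SVP. By that count, C8-O7 has made 60% of its change in bond order at the transition state, and O7-C9 has made 59% of its change in bond order. For the carbon-carbon bond to the cyano group, C1-C9 has made 20% of its change in bond order. The comparison of the two breaking bonds is direct: the bond order of C8-O7 at the transition state, 0.37, is smaller than that of C1-C9, 0.81. The bond that is to become the enol double bond shows a bond order of 1.05 for C8-C1 at the transition state. Followed along the whole path, along the path O7-C9 and C8-O7 change together, and along the path C1-C9 lags behind C8-O7. On average the three forming and breaking bonds stand at 46% of their change in bond order at the transition state. Regarding the place of the saddle point on the path, the blind forecast that the transition state would be late does not hold: this is a central transition state.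

What remains is the cost. A word on the convention: unless something else is named, an energy here is an electronic energy at M06-2X/def2-TZVP on geometries from B3LYP-D3(BJ)/def2-SVP in the gas phase, and a barrier is counted from the minimum at the reactant end of the path. The two fragments lie above the starting material, with a reaction energy of 18.4 kcal/mol in electronic energy between the minima at the two ends of the path at M06-2X/def2-TZVP//B3LYP-D3(BJ)/def2-SVP in the gas phase. For the climb itself the calculation finds a barrier in electronic energy above the minimum at the reactant end of the path at M06-2X/def2-TZVP//B3LYP-D3(BJ)/def2-SVP in the gas phase that comes to 69.3 kcal/mol. The blind forecast of 62.0 kcal/mol for the barrier in electronic energy above the minimum at the reactant end of the path at M06-2X/def2-TZVP//B3LYP-D3(BJ)/def2-SVP in the gas phase came out 7.3 kcal/mol too low.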